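`O=[N+]([O-])/[CH:9]=[CH:8]/[CH:3]=[CH2:7].O=C1OC[CH:4]=[CH:6]1`

The question is which bonds are new and which are gone when the two molecules of this step become one, and what the calculation gives for the step. A nitro group sits on C9, one end of the diene `O=[N+]([O-])/[CH:9]=[CH:8]/[CH:3]=[CH2:7]`, and the other end, C7, is a methylene end; C8 and C3 lie between them and carry one hydrogen each. In the dienophile `O=C1OC[CH:4]=[CH:6]1`, a five-membered ring ester, the carbonyl carbon is bonded to C6, and C4 is bonded to the ring methylene carbon that carries the ring oxygen. The product side holds one molecule, `O=C1OC[C@@H:4]2[C@@H:9]([N+](=O)[O-])[CH:8]=[CH:3][CH2:7][C@H:6]12`. The step drawn here, read from left to right, is a Diels-Alder reaction. Two bonds form: C7-C6 forms between the methylene end of the diene and the carbon beside the carbonyl group, and C9-C4 forms between the nitro-bearing carbon and the carbon beside the ring methylene. The atoms C4, C9, C8, C3, C7 and C6 make a six-membered ring, which shares the C6-C4 bond with the ring ester. Of the drawn double bonds, C9-C8, C3-C7 and C6-C4 each drop to a single bond, and C3-C8 rises to a double bond. C4, C9 and C6 are stereocentres in the product as drawn. All energies are electronic energies in the gas phase; each reaction energy is taken between the separate, relaxed molecules of the two sides; the two levels differ in how the energy is computed, not in the structures: the geometries are those of B3LYP-D3(BJ)/def2-SVP. This step's reaction energy is -43.4 kcal/mol at B3LYP-D3(BJ)/def2-SVP and -33.5 kcal/mol at B3LYP-D3(BJ)/def2-TZVP; the shift is +9.9 kcal/mol. In this class, with 4,069 steps counted, shifts run from +5.0 kcal/mol to +8.9 kcal/mol in eight cases of ten, with a median of +7.6 kcal/mol; among those counted, this step lies over that span. With a further step of this class in hand, its reaction energy at B3LYP-D3(BJ)/def2-SVP plus 7.6 kcal/mol stands for the one at B3LYP-D3(BJ)/def2-TZVP, usually to within 2.6 kcal/mol (how far that span reaches from its median); such a margin covers the move from one level to the other and says nothing of the error left at the second. On this step: -43.4 kcal/mol plus 7.6 kcal/mol gives -35.8 kcal/mol, against -33.5 kcal/mol at B3LYP-D3(BJ)/def2-TZVP; the two values lie 2.3 kcal/mol apart, inside the margin; a step beyond the span's end nearer the median can still lie inside the margin, which is the span's longer side.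

How often such an estimate holds was counted on some computed cases of the class; for further cases it may hold less often.

B3LYP-D3(BJ)/def2-TZVP puts this step's reaction energy too high: on the same geometries ωB97M-V/def2-TZVP gives -43.8 kcal/mol.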